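A: Start with the groups beside the moving bond in `[c:6]1(-[n:1]2[n:8]c(c(c[c:2]2[CH3:5])=O)-c2sc(Nc3cccc(C(F)(F)F)c3)nn2)[c:7](cc(c([cH:3]1)Cl)Cl)Cl`, compound P, and in `n1[n:9][c:10](-[c:11]2[c:12](ccc[cH:16]2)Cl)[n:14]([CH3:15])c1-c1c(cccc1)S(=O)(C)=O`, compound Q.

B: Around N1-C6 of compound P, N8 is bare, C2 bears a methyl group, C3 bears a hydrogen and C7 bears a chlorine. Next to the axis of compound Q, N9 is bare, N14 bears a methyl group, C16 bears a hydrogen and C12 bears a chlorine.

A: Alike, then: each benzene ring offers a chlorine on one flank and a hydrogen on the other, and each partner ring offers a bare nitrogen and a methyl group.

B: The bonds themselves differ. N1-C6 joins a pyridazinone nitrogen to a benzene carbon, with the methyl group on a ring carbon, whereas C10-C11 joins a triazole carbon to a benzene carbon, with the methyl group on a ring nitrogen.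

A: In each the step is the passage of two joined aromatic rings through a common plane.

B: Going through the plane brings C2 of compound P past C3 and N8 past C7. Going through the plane brings N14 of compound Q past C16 and N9 past C12.

A: The geometries and energies were taken from OrbMol v2 (a neural network potential).

B: In the starting form the angle between the two ring planes of compound P is about 80°, at the top of the barrier 2°, in the final form about 80°.

A: The potential approximates ωB97M-V/def2-TZVPD.

B: The angle between the two ring planes of compound Q moves from about 60° through 1° at the top of the barrier to about 65°.

A: Does the triazole, with its outer bonds splayed, hold its methyl group farther from the benzene hydrogen than the pyridazinone does?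

B: On the edge where C2 of compound P faces C3, the closest contact at the top of the barrier is H5···H3 at 1.87 Å. Where N14 of compound Q passes C16, H15···H16 closes to 2.02 Å at the top of the barrier.

A: Values are gas-phase electronic energy, measured from the first minimum.

B: The calculation gives a barrier of 20.8 kcal/mol for compound P and a saddle point 9.7 kcal/mol above the start for compound Q.

A: A single starting conformer stands behind each barrier.

B: End minus start of compound P is 0.0 kcal/mol, too little to call one the lower.

A: Each molecule has one computed saddle point here, and more may exist.

B: The end minus the start of compound Q is 0.6 kcal/mol, too little to call one the lower. Which barrier stands taller?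

A: From compound Q to compound P the barrier goes up by 11.1 kcal/mol.

B: Look at the rest of each drawing too: compound P carries further chlorines and a thiadiazole arm ending in a trifluoromethyl benzene ring, and compound Q carries a benzene ring with a methylsulfonyl group.

A: The molecules differ in more than the groups beside the axis.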